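A: The forecaster saw the structures, the bonds that change, the level, the medium and the question asked, and it saw no computed number. The step before it was `COC[C:6](=[CH2:7])[CH2:8][Se@:2](C)=[O:9]>>COC[C:6]([CH2:7][O:9][Se:2]C)=[CH2:8]`.

B: What is there to read off that drawing?

A: The step drawn here, read from left to right, is a [2,3]-sigmatropic rearrangement of an allylic sulfoxide or selenoxide (the Mislow-Evans type).

B: Then walk me through the atoms.

A: C6 carries the methoxymethyl group and a double bond to C7. C8 links C6 to Se2, and Se2 bears O9 and a methyl group. C7-O9 forms and C8-Se2 breaks. Across the drawing C6-C8 rises to a double bond, while C7-C6 and Se2-O9 each drop to a single bond. C7, C6, C8, Se2 and O9 are the five atoms of the ring at the transition state.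

B: What did the forecaster make of that?

A: The forecaster reasoned that selenium was large and soft. The forecaster also assumed that the carbon-selenium bond started out long and weak. The forecaster expected a downhill step with a low barrier.

B: And the look of the saddle point?

A: The forecaster judged that a downhill step and an easily stretched carbon-selenium bond would give an early transition state. The forecaster expected C8-Se2 to be stretched only moderately. The forecaster also expected the forming C7-O9 to be still long and the allyl unit to be only partway to its new double bond.

B: Now the calculation. How high is the climb?

A: The setting, unless another is named: electronic energy, ωB97M-V/def2-TZVP//B3LYP-D3(BJ)/def2-SVP, the gas phase, with a barrier measured from the minimum at the reactant end of the path. The step carries a -12.1 kcal/mol reaction energy in electronic energy between the minima at the two ends of the path at ωB97M-V/def2-TZVP//B3LYP-D3(BJ)/def2-SVP in the gas phase. For the climb, the calculation gives a barrier that comes to 19.3 kcal/mol in electronic energy above the minimum at the reactant end of the path at ωB97M-V/def2-TZVP//B3LYP-D3(BJ)/def2-SVP in the gas phase. The blind forecast of 11.0 kcal/mol for the barrier in electronic energy above the minimum at the reactant end of the path at ωB97M-V/def2-TZVP//B3LYP-D3(BJ)/def2-SVP in the gas phase lies 8.3 kcal/mol under the calculated value.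

B: What kind of path is it?

A: The path has a single stage. The saddle point has a single imaginary frequency of 294i cm-1. Of the stretching of the two forming and breaking bonds in the imaginary mode, C7-O9 makes up 76%.

B: Take the breaking bond next. What are its distances?

A: The optimised structures have a C8-Se2 distance of 2.04 Å at the reactant end of the path and a C8-Se2 distance of 2.51 Å at the transition state. The forecast of 2.35 Å for C8-Se2 is 0.16 Å shorter than the calculated value.

B: And the forming bond?

A: Its two distances in the optimised structures are a C7-O9 distance of 1.42 Å at the product end of the path and a C7-O9 distance of 2.07 Å at the transition state. The forecast of 2.05 Å for C7-O9 is 0.02 Å shorter than the calculated value and counts as a hit.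

B: Where do the charges on selenium and oxygen stand?

A: By bond order is meant the Wiberg bond order in the IAO basis, by charge the IAO charge, at B3LYP-D3(BJ)/def2-SVP. Selenium carries 1.10 e on Se2 at the reactant end of the path and 0.75 e on Se2 at the transition state. Oxygen carries -0.87 e on O9 at the reactant end of the path and -0.71 e on O9 at the transition state.

B: How far have the bonds come?

A: The saddle point has C6-C8 with a bond order of 1.41 beside C7-C6 with a bond order of 1.46 and Se2-O9 with a bond order of 1.15. For the two drawn changes it has C7-O9 with a bond order of 0.36 and C8-Se2 with a bond order of 0.41. C7-O9 has covered 36% of the way to its product bond order. C8-Se2 has covered 48% of the way to its product bond order. The two forming and breaking bonds have made 42% of their change in bond order on average. The blind forecast that the transition state would be early does not hold: the saddle point is central.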